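`Cc1ccc([C:5](/[CH:4]=[C:3](/C)[O:8][CH:9]=O)=[O:7])cc1`

O7-C9 forms and O8-C9 breaks, and those two are the whole list of bonds made and lost: C9, the carbon of a formyl group, passes from one oxygen to the other in the same step.

Reactant: `Cc1ccc([C:5](/[CH:4]=[C:3](/C)[O:8][CH:9]=O)=[O:7])cc1`. It is the formate ester of an enol. The chain to keep in mind runs O7, C5, C4, C3, O8, with C9 attached to O8 at its end. C5 is a ketone carbon, double-bonded to O7, and it carries the para-methylphenyl ring. C4 bears one hydrogen and is double-bonded to C3. C3 bears a methyl group and O8. O8 is the ester oxygen, singly bonded to both C3 and C9. C9 bears a hydrogen and a carbonyl oxygen, and that unit stays intact from start to finish. So the formyl group begins on the oxygen at the methyl end of the chain, and its destination is the ketone oxygen at the aryl end.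

The chain between the two oxygens has to reorganise as well. O7-C5 drops to a single bond, C5-C4 rises to a double bond, C4-C3 drops to a single bond, and C3-O8 rises to a double bond. Single and double bonds swap places all along it.

Product: `Cc1ccc(/[C:5](=[CH:4]/[C:3](C)=[O:8])[O:7][CH:9]=O)cc1`. This is an isomer of the reactant and again the formate ester of an enol, now at the other end of the chain. The para-methylphenyl ring stays on C5, which is now an enol carbon carrying the formyloxy group. The methyl group stays on C3, which is now the carbonyl carbon of an acetyl group. C4 keeps its hydrogen and still sits between those two carbons. An aryl ketone has become a methyl ketone.

This reaction's class has a card, which rests on 35 reactions of our own computing; each is, as drawn, a 1,5-shift of an acyl group between the two oxygens of an enol ester of a 1,3-dicarbonyl compound, and has a path that joins its two ends; all of them start from an enol formate, acetate or other ester formed at the acetyl group of a 1,3-diketone, or an enol acetate formed at the formyl group of a 3-oxoaldehyde, and have 14 to 23 non-hydrogen atoms in all; the same holds of this reaction, which is not one of them. Energies are electronic energies at ωB97M-V/def2-TZVP//B3LYP-D3(BJ)/def2-SVP in the gas phase; a barrier counts from the minimum at the reactant end of the path. From 12.4 kcal/mol to 16.6 kcal/mol run the middle eight tenths of the card's barriers; their median, 14.5 kcal/mol, is what the card estimates for this reaction. As an estimate for a member left out, the median of the others has a mean absolute error of 1.1 kcal/mol; for 77% of the members it lies within two kcal/mol. For this reaction the calculation gives a barrier of 11.3 kcal/mol. That lies under the lower end of the span of the card's middle eight tenths. The estimate is 3.2 kcal/mol too high; this miss is larger than the card's mean error, 1.1 kcal/mol. At the saddle point, O7-C9: between 1.67 Å and 1.78 Å in eight of ten of the card's reactions, 1.75 Å in their median, which is the estimate, 1.66 Å in the calculation, 0.09 Å apart; O8-C9: between 1.68 Å and 1.80 Å in eight of ten of the card's reactions, 1.76 Å in their median, which is the estimate, 1.67 Å in the calculation, 0.09 Å apart. Judged by how far the bond changes have come, the transition state is central.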